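`O=c1o[c:6](C(F)(F)F)[cH:7][cH:5][cH:8]1.CC(=O)[C:2]#[CH:9]`

Two bonds have to be made here, C8-C2 and C6-C9, and you can see both in the reaction as drawn: `O=c1o[c:6](C(F)(F)F)[cH:7][cH:5][cH:8]1.CC(=O)[C:2]#[CH:9]>>CC(=O)[C:2]1=[CH:9][C@@:6]2(C(F)(F)F)OC(=O)[C@@H:8]1[CH:5]=[CH:7]2`. The step drawn here, read from left to right, is a Diels-Alder reaction of a 2-pyrone with an alkyne.

Now read the structures with me. The pyrone is a six-membered ring of five carbons and one oxygen, with a carbonyl group on a carbon next to that oxygen. On its other side the ring oxygen is bonded to C6, and C6 carries the trifluoromethyl group. From C6 the ring runs on through C7 and C5 to C8, and C8 is bonded to the carbonyl carbon. On the alkyne, C2 carries the acetyl group and C9 carries one hydrogen. Pair the atoms like this: C8 goes to C2, and C6 goes to C9.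

Next, look at the bonds that shift. C7-C6 drops to a single bond, and so does C8-C5. C5-C7 rises to a double bond. C2-C9 is a triple bond on the left of the arrow and a double bond on the right. The ring oxygen and the carbonyl carbon end up as a bridge between C6 and C8. The trifluoromethyl group stays on C6, the acetyl group stays on C2, and C8 keeps its hydrogen.

You need two conventions for the numbers ahead. By bond order is meant the Wiberg bond order in the IAO basis. What follows is electronic energy at B3LYP-D3(BJ)/def2-SVP in the gas phase wherever nothing else is named, with each barrier counted from the complex of the two partners. The path runs in one stage.

Keep your eye on C8-C2 and C6-C9. At 25% of the stretch of the path in which the bonds change the electronic energy at B3LYP-D3(BJ)/def2-SVP in the gas phase is 20.4 kcal/mol above the complex of the two partners, with C8-C2 at 2.52 Å (bond order 0.13), C6-C9 at 2.26 Å (0.21).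

Where does the transition state lie? The transition state lies at 38% of the stretch of the path in which the bonds change.

And how far have the bond changes come there? Judged by how far the bond changes have come at the transition state, 33% on average (under 40% early, over 60% late), the transition state is early; the per cent of the stretch says where it lies on the way, which is another measure.

How high is it? The climb comes to a barrier of 22.8 kcal/mol in electronic energy above the complex of the two partners at B3LYP-D3(BJ)/def2-SVP in the gas phase. The second figure for the same climb is a barrier of 25.1 kcal/mol in electronic energy above the complex of the two partners at ωB97M-V/def2-TZVP//B3LYP-D3(BJ)/def2-SVP in the gas phase.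

Now look once more at the atoms C8, C2, C6 and C9, on the far side of the summit. At 98% of the stretch of the path in which the bonds change the electronic energy at B3LYP-D3(BJ)/def2-SVP in the gas phase is 19.8 kcal/mol below the complex of the two partners, with C8-C2 at 1.61 Å (bond order 0.90), C6-C9 at 1.57 Å (0.95). The point at 98% of that stretch is not the path's end: its energy stands 12.9 kcal/mol above the minimum at the product end of the path. For the whole step, the calculation finds a reaction energy in electronic energy between the minima at the two ends of the path at B3LYP-D3(BJ)/def2-SVP in the gas phase that comes to -32.7 kcal/mol.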